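`C[C:4](=O)[C@H:7](N)[CH2:2]O`

Look for the bonds that have to be made and broken, C4-H2, C2-H2 and C7-C4, as you read this reaction: `C[C:4](=O)[C@H:7](N)[CH2:2]O>>N/[CH:7]=[CH:2]\O.C[CH:4]=O`. Sorted by what happens to the bonds, this step stands with steps that start from one molecule, from two public data sets, recomputed at one level, in which likewise a carbon-hydrogen bond forms, a carbon-carbon bond breaks, a carbon-hydrogen bond breaks and a carbon-carbon single bond becomes a double bond. For the class it counts which bonds change and which of them share an atom, nothing else in the molecule; no member has more than 10 non-hydrogen atoms.

What do you have in front of you? One molecule, a ketone on a chain of four carbons that also carries an amino group and a hydroxyl group. C4 is the carbonyl carbon: beside its bond to C7 it bears a methyl group and the carbonyl oxygen. What sits on C7? The amino group and one hydrogen, and C7 is a stereocentre as drawn. C2 is the end of the chain, with the hydroxyl group and two hydrogens, and H2 is one of those two. Now the changes. The C2-H2 bond breaks, the C4-H2 bond forms, and C7-C4 breaks in the same step. At the saddle point the reacting atoms C2, C7, C4 and H2 form a ring of four atoms. What do you get? Two molecules. One is acetaldehyde, in which C4 bears the former H2 in place of C7. In the other, C7-C2 rises to a double bond, with the amino group on C7 and the hydroxyl group on C2, drawn on the same side of that double bond.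

Both barriers count from the minimum at the reactant end of the path, at B3LYP-D3(BJ)/def2-SVP in the gas phase, with geometries and harmonic frequencies of that level; in this class one molecule passes through the saddle point. To the electronic barrier is added the change in zero-point energy, the energy that a molecule's vibrations keep even at absolute zero. This step's barrier: 67.5 kcal/mol in electronic energy, 65.1 kcal/mol with zero-point energy; the correction is -2.4 kcal/mol. The class is counted over 270 steps: their median correction is -3.7 kcal/mol, and four in five of them fall between -5.7 kcal/mol and -2.9 kcal/mol; the step told here lies over that range. The rule to carry over: electronic barrier less 3.7 kcal/mol gives the barrier with zero-point energy, within 2.0 kcal/mol for at least four in five counted steps. What the median correction gives here, 63.8 kcal/mol, misses the computed 65.1 kcal/mol by 1.3 kcal/mol: inside the margin; the margin is the longer of that range's two sides from the median, so a step beyond the end nearer the median can still lie inside it.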